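`C[C:5](=N)[CH3:7].C[C-:3]=[N+:8]=[N:2]N`

Nothing is taken on trust here, so start with the bookkeeping. C7-C3 forms, N2-C5 forms, and C7-C5 breaks. The whole change is `C[C:5](=N)[CH3:7].C[C-:3]=[N+:8]=[N:2]N>>[H]/N=[C:5](\C)[N:2](N)[N:8]=[C:3](C)[CH3:7]`. One partner is `C[C:5](=N)[CH3:7]`, in which C5 carries an imine nitrogen and two methyl groups, one of them C7. The other is `C[C-:3]=[N+:8]=[N:2]N`, drawn with a negative formal charge on C3, a positive one on N8, and an amino group on N2. In the product `[H]/N=[C:5](\C)[N:2](N)[N:8]=[C:3](C)[CH3:7]` the methyl group C7 sits on C3, and N2 is attached to C5. A methyl group therefore changes its carbon neighbour while a nitrogen takes its old place.

What has to be known? How many stages does the path have? Where on it does the transition state lie, and how high? Which of the three bond changes has come further there? Each question needs a number or a computed fact, and each number needs a convention.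

The conventions come in two statements. For everything said about the state of a bond, bond orders are Wiberg bond orders in the IAO basis and charges are IAO charges. For the heights, energies are given in electronic energy at B3LYP-D3(BJ)/def2-SVP in the gas phase, unless something else is named, and a barrier is counted from the complex of the two partners.

On the number of stages, the path has a single stage.

Now the reactant end of the path. What to look at there is the distance from N2 to C5, the distance from the methyl carbon to C3, and the state of the old bond of that methyl group. In the calculation, 1% into the stretch of the path in which the bonds change, the electronic energy at B3LYP-D3(BJ)/def2-SVP in the gas phase stands at 24.7 kcal/mol above the complex of the two partners; C7-C3 is 2.61 Å long (bond order 0.01), N2-C5 is 2.18 Å long (0.15), C7-C5 is 1.51 Å long (1.00).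

The next thing to locate is the top. According to the computed path, the transition state lies at 31% of the stretch of the path in which the bonds change. A position along the path is one measure; the bonds themselves give another, and judged by how far the bond changes have come, the transition state is central.

Do the three changes stand at the same degree there? Take the two new bonds as a pair: at the transition state, N2-C5 is further along than C7-C3. Take the nitrogen bond against the bond that is given up: at the transition state, C7-C5 is less advanced than N2-C5. That leaves the two bonds of the travelling methyl carbon, and for these C7-C5 and C7-C3 are about equally far along at the transition state.

Beyond the top, the question is where C7 now belongs and what the energy is. The same three bonds are the ones to inspect, and 49% into the stretch of the path in which the bonds change, the electronic energy at B3LYP-D3(BJ)/def2-SVP in the gas phase stands at 19.9 kcal/mol above the complex of the two partners; C7-C3 is 1.77 Å long (bond order 0.88), N2-C5 is 1.52 Å long (0.88), C7-C5 is 2.20 Å long (0.11).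

How high is the top itself? The path's own level yields a barrier in electronic energy above the complex of the two partners at B3LYP-D3(BJ)/def2-SVP in the gas phase that comes to 62.3 kcal/mol. A sceptic asks for a second opinion on the same geometries, and that opinion is a barrier in electronic energy above the complex of the two partners at ωB97M-V/def2-TZVP//B3LYP-D3(BJ)/def2-SVP in the gas phase that comes to 61.0 kcal/mol.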